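Notes to self on the epoxide hydrogen shift `COC[C@@H:7]1[O:9][CH2:4]1>>COC[C-:7]=[O+:9][CH3:4]`. Start from the drawing of `COC[C@@H:7]1[O:9][CH2:4]1`. The three-membered ring of the drawn molecule is made of C7, O9 and C4. C7 carries the hydrogen H7 and the methoxymethyl side chain; C4 is a plain methylene end bonded to O9. In `COC[C-:7]=[O+:9][CH3:4]` the ring is gone. C4 has become a methyl group on O9, C7 bears a formal negative charge and O9 a formal positive one.

Reading off the bond changes: C7-H7 breaks, C4-H7 forms, and C7-C4 breaks. C7-O9 rises to a double bond. The side chain keeps all its bonds. At the saddle point three of the four named atoms form a ring, and a bond that changes lies outside it.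

Geometries of the saddle point and of the minima on both sides come from B3LYP-D3(BJ)/def2-SVP; every other level is a single point on those geometries. Convention for these notes: energies are given in electronic energy at B3LYP-D3(BJ)/def2-SVP in the gas phase, unless something else is named, and a barrier is counted from the minimum at the reactant end of the path.

Questions to carry along. How high is the barrier for a step that opens a ring and leaves separated formal charges? How high does the product sit? How far does each number differ from one level to the other?

At the geometry's own level the calculation finds a 79.0 kcal/mol barrier in electronic energy above the minimum at the reactant end of the path at B3LYP-D3(BJ)/def2-SVP in the gas phase. For the product side it comes with a reaction energy of 45.5 kcal/mol in electronic energy between the minima at the two ends of the path at B3LYP-D3(BJ)/def2-SVP in the gas phase.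

Next, the same name with the dispersion term left off, which has a 79.2 kcal/mol barrier in electronic energy above the minimum at the reactant end of the path at B3LYP/def2-SVP//B3LYP-D3(BJ)/def2-SVP in the gas phase. On that term: at B3LYP-D3(BJ)/def2-SVP, in electronic energy, the D3(BJ) dispersion term moves the barrier, counted from the minimum at the reactant end of the path, by 0.3 kcal/mol, which counts as about the same. The product end here shows a reaction energy of 45.7 kcal/mol in electronic energy between the minima at the two ends of the path at B3LYP/def2-SVP//B3LYP-D3(BJ)/def2-SVP in the gas phase.

Then the next level by name, where the single points yield a 78.6 kcal/mol barrier in electronic energy above the minimum at the reactant end of the path at M06-2X/def2-TZVP//B3LYP-D3(BJ)/def2-SVP in the gas phase. As for the shift, in electronic energy in the gas phase, the change from B3LYP-D3(BJ)/def2-SVP to M06-2X/def2-TZVP//B3LYP-D3(BJ)/def2-SVP moves the barrier, counted from the minimum at the reactant end of the path, by 0.4 kcal/mol, which counts as about the same. The product end is described by a reaction energy of 47.9 kcal/mol in electronic energy between the minima at the two ends of the path at M06-2X/def2-TZVP//B3LYP-D3(BJ)/def2-SVP in the gas phase.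

The remaining level has a 76.9 kcal/mol barrier in electronic energy above the minimum at the reactant end of the path at ωB97M-V/def2-TZVP//B3LYP-D3(BJ)/def2-SVP in the gas phase, and for the product end a reaction energy of 45.4 kcal/mol in electronic energy between the minima at the two ends of the path at ωB97M-V/def2-TZVP//B3LYP-D3(BJ)/def2-SVP in the gas phase. Against the geometry's own level, in electronic energy in the gas phase, the change from B3LYP-D3(BJ)/def2-SVP to ωB97M-V/def2-TZVP//B3LYP-D3(BJ)/def2-SVP lowers the barrier, counted from the minimum at the reactant end of the path, by 2.0 kcal/mol.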